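What does this step cost in energy: `[O:2]=[c:4]1[nH:8]c2c(cccc2)c(c1)Sc1ccc(cc1)NC(CN1CCCCC1)=O.C[OH:7]>>N1(CCCCC1)CC(=O)Nc1ccc(Sc2c[c:4]([OH:2])[n:8]c3ccccc32)cc1.C[OH:7]`? The step is a proton shift from a nitrogen to the oxygen of the carbonyl group beside it, with methanol carrying the proton.

Begin with what the drawing demands. In the substrate, H8 sits on the ring nitrogen N8, and O2 is double-bonded to C4, the ring atom beside N8. In the methanol, H7 sits on O7. Two bonds form, O2-H7 and H8-O7, and two break, N8-H8 and H7-O7. C4-O2 falls to a single bond. What stands around these atoms? The other ring neighbour of C4 bears a hydrogen, and the ring carbon beyond it bears the sulfur that links this ring to a separate benzene ring carrying the amide side chain. The other neighbour of N8 is a carbon of the fused benzene ring.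

The drawing leaves several questions open. How far does each moving hydrogen stand from its two neighbours at the transition state? How much of each bond remains there? How high is the barrier, and where do the products lie?

Each distance needs its reference. In the reactant, the calculation shows N8-H8 at 1.02 Å at the start of the path and an H7-O7 distance of 0.98 Å at the reactant end of the path. In the product, the computed structure shows H8-O7 at 0.98 Å at the product end of the path and an O2-H7 distance of 0.99 Å at the path's product end. Between these pictures, the saddle point has 1.20 Å for O2-H7 and 1.23 Å for H8-O7 and 1.27 Å for N8-H8 and 1.24 Å for H7-O7 at the saddle point.

Distances call for a second measure: Wiberg bond orders were computed with GFN2-xTB. For H8, the saddle point carries an N8-H8 bond order of 0.44 at the saddle and an H8-O7 bond order of 0.43. For H7, it carries an H7-O7 bond order of 0.40 and an O2-H7 bond order of 0.44. And the carbonyl bond? The same structure has a C4-O2 bond order of 1.32.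

What remains to be known is the energy. The scale is gas-phase electronic energy, from the complex of the two partners. A neural network potential named OrbMol v2 yielded the energies and coordinates. The potential approximates ωB97M-V with def2-TZVPD. A small network trained on related steps at the potential's target DFT level corrected each electronic energy. The step faces a 16.3 kcal/mol barrier. And the products? The computation finds a reaction energy of 4.0 kcal/mol, between the minima at either end, the products staying together as one complex. Just one starting arrangement and conformer of the partners was followed. Zero-point energy is not part of the electronic energies, while a hydrogen moves in this step.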